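In `C/[CH:2]=[CH:1]/OC(F)(F)F` a trifluoromethoxy group sits on C1 and a methyl group on C2; in `C/C=C/C` a methyl group sits on each of the two carbons of the double bond. Both alkenes meet the same partner, `N#Cc1cccc([C:8](=[O:5])[O:10][OH:4])c1`, a ring bearing a cyano group and a peroxy acid group whose terminal oxygen O4 carries H4. The reaction as drawn for the first alkene is `C/[CH:2]=[CH:1]/OC(F)(F)F.N#Cc1cccc([C:8](=[O:5])[O:10][OH:4])c1>>C[C@H:2]1[C@H:1](OC(F)(F)F)[O:4]1.N#Cc1cccc([C:8]([OH:5])=[O:10])c1`. C2-O4 and C1-O4 form, H4-O5 forms, and O4-H4 and O4-O10 break. The one change stands directly on a reacting atom, C1, which takes up the new bond to O4.

From the structures, the forecaster reasoned that the oxygen delivered would be electrophilic and that the barrier would go with the electron density of the double bond. The two methyl groups were expected to donate into the double bond and speed the attack. An oxygen on the double bond would normally donate as well. The forecaster judged that the three fluorines would pull density through the bonds and tie up the lone pairs of that oxygen. It concluded that the trifluoromethoxy group would withdraw on balance and leave the double bond poorer in electron density. The forecaster expected the methyl member to have the lower barrier, and it guessed a definite size for the gap.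

Unless the sentence names something else, read every energy as electronic energy at ωB97M-V/def2-TZVP on geometries from B3LYP-D3(BJ)/def2-SVP in the gas phase and every barrier as measured from the separated molecules. The blind forecast that the methyl member would have the lower barrier holds: the barrier in electronic energy above the separated molecules at ωB97M-V/def2-TZVP//B3LYP-D3(BJ)/def2-SVP in the gas phase for the methyl member, 18.1 kcal/mol, is lower than that for the trifluoromethoxy member, 23.1 kcal/mol. For the size of the separation, the blind forecast of 3.0 kcal/mol for the gap by which the methyl member would lie below the other, both barriers taken in electronic energy above the separated molecules at ωB97M-V/def2-TZVP//B3LYP-D3(BJ)/def2-SVP in the gas phase, came out 2.0 kcal/mol too small, which counts as a hit. In the calculation, the barrier in electronic energy above the separated molecules at ωB97M-V/def2-TZVP//B3LYP-D3(BJ)/def2-SVP in the gas phase of the trifluoromethoxy member lies 5.0 kcal/mol above that of the methyl member.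

Now the transition states. By bond order is meant the Wiberg bond order in the IAO basis, at B3LYP-D3(BJ)/def2-SVP. The varied group stands on C1, and the bond to look at is C1-O4 itself. C1-O4 at the transition state of the trifluoromethoxy member, 2.18 Å, is longer than that bond at the transition state of the methyl member, 2.11 Å. At the carbon that carries a methyl group in both members, C2-O4 at the transition state of the trifluoromethoxy member, 2.03 Å, is shorter than that bond at the transition state of the methyl member, 2.14 Å. Within one structure, C1-O4 at the transition state of the trifluoromethoxy member, 2.18 Å, is longer than C2-O4, 2.03 Å. In bond order, the share of its change in bond order that C2-O4 has made at the transition state of the methyl member, 28%, is smaller than that at the transition state of the trifluoromethoxy member, 36%. At the transition state of the methyl member, C1-O4 and C2-O4 are about equally far along.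

The hydrogen comes next: H4 passes from O4 to O5. H4-O5 at the transition state of the trifluoromethoxy member, 1.63 Å, is shorter than that bond at the transition state of the methyl member, 1.67 Å. H4-O5 and O4-H4 are about equally far along at the transition state of the trifluoromethoxy member. At the transition state of the methyl member, H4-O5 is less advanced than C1-O4. Then comes O4-O10, the bond that breaks. At the transition state of the methyl member, O4-O10 is further along than O4-H4, and at the transition state of the trifluoromethoxy member, O4-H4 is less advanced than O4-O10. The two members are about the same in the O4-H4 distance, the O4-O10 distance, the share of its change in bond order that C1-O4 has made, the share of its change in bond order that H4-O5 has made, the share of its change in bond order that O4-H4 has made and the share of its change in bond order that O4-O10 has made, all at the transition state. The transition state is early in both members. At the end of the step, the reaction energy in electronic energy between the separate, relaxed molecules of the two sides at ωB97M-V/def2-TZVP//B3LYP-D3(BJ)/def2-SVP in the gas phase for the trifluoromethoxy member, -55.5 kcal/mol, is lower than that for the methyl member, -53.8 kcal/mol.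

How does the barrier go with the C2-O4 distance at the transition state? In this pair the lower barrier in electronic energy above the separated molecules at ωB97M-V/def2-TZVP//B3LYP-D3(BJ)/def2-SVP in the gas phase goes with the longer C2-O4 distance at the transition state.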